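What has to change in `COC(=O)c1ccc([S@:8]([CH2:4][CH:2]=[CH2:1])=[O:9])cc1>>COC(=O)c1ccc([S:8][O:9][CH2:1][CH:2]=[CH2:4])cc1`, and what barrier does the step have in two kinds of calculation?

The bond to make is C1-O9, and the bond to break is C4-S8. The step drawn here, read from left to right, is a [2,3]-sigmatropic rearrangement of an allylic sulfoxide or selenoxide (the Mislow-Evans type).

Let us take the reactant slowly, atom by atom. It is a sulfoxide: S8 carries O9, drawn with a double bond, and two carbon groups. One of these groups is a benzene ring, joined to S8 through a ring carbon, and this ring carries a methyl ester group para to the sulfur. The other is an allyl chain, attached to S8 through its methylene carbon C4. C4 is joined to C2, a carbon bearing one hydrogen, and C2 is joined by a double bond to C1, the terminal methylene carbon. S8 is drawn as a stereocentre with a defined configuration.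

Now follow the electron-free bookkeeping of the bonds, reading only what the two drawings show. C1-O9 forms at the terminal carbon of the allyl chain, and C4-S8 breaks at the other end of that chain. C2-C4 rises to a double bond, C1-C2 drops to a single bond, and S8-O9 drops to a single bond. At the saddle point, the reacting atoms S8, O9, C1, C2 and C4 form a ring of five atoms.

The product is a sulfenate ester. Its sulfur S8 now bears the benzene ring and O9, and O9 bears the allyl chain through C1, with C4 as the new terminal methylene carbon.

Both barriers are electronic energies in the gas phase, counted from the reactant at its lowest located minimum, on geometries from B3LYP-D3(BJ)/def2-SVP. This step's barrier is 10.9 kcal/mol at B3LYP-D3(BJ)/def2-SVP and 23.9 kcal/mol at ωB97M-V/def2-TZVP: it moves by +13.0 kcal/mol. The class's own record, 63 steps computed alike: a median move of +12.1 kcal/mol, eight of ten from +7.2 kcal/mol to +13.2 kcal/mol: this step lies inside that span. The barrier at B3LYP-D3(BJ)/def2-SVP with the class's median added came within 4.9 kcal/mol of the barrier at ωB97M-V/def2-TZVP in eight of ten or more of these steps: allow for as much on a next step of the class. This step's own sum, 23.0 kcal/mol, misses its barrier at ωB97M-V/def2-TZVP by 0.9 kcal/mol: within the allowance; without the median added the miss is 13.0 kcal/mol; this step is one of the 63 steps counted.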